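`COC[N:7]=[N+:3]=[N-:5].COC(=O)OC[C:1]#[CH:8]`

The ring of atoms where the bonds change is N7, N3, N5, C8 and C1, five atoms, labelled in this step: `COC[N:7]=[N+:3]=[N-:5].COC(=O)OC[C:1]#[CH:8]>>COC[n:7]1[n:3][n:5][cH:8][c:1]1COC(=O)OC`. The step drawn here, read from left to right, is a 1,3-dipolar cycloaddition of an azide to an alkyne.

Left side, molecule one: methoxymethyl azide, `COC[N:7]=[N+:3]=[N-:5]`. Its chain of nitrogens runs N7, N3, N5, drawn with a formal plus on N3 and a formal minus on N5, and N7 is the nitrogen that carries the methoxymethyl group. Left side, molecule two: propargyl methyl carbonate, `[CH:8]#[C:1]COC(=O)OC`, a terminal alkyne. C8 is the alkyne end with the hydrogen on it; C1 is the inner alkyne carbon, and it carries the methylene that leads to the methyl carbonate. Right side: one molecule, `COC[n:7]1[n:3][n:5][cH:8][c:1]1COC(=O)OC`, a triazole. New on this side are N7-C1 and N5-C8, the two bonds that close the ring. Note the pairing: the substituted nitrogen N7 bonds to the substituted carbon C1, and the terminal nitrogen N5 bonds to the hydrogen-bearing carbon C8. The methoxymethyl group and the carbonate arm stand on neighbouring ring atoms. No link between atoms is gone: N7-N3 and N3-N5, drawn double in the azide, and C1-C8, drawn triple in the alkyne, each stand as a ring bond in the product, and the formal charges on N3 and N5 are absent there.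

Both reaction energies are differences between the separate, relaxed molecules of the two sides, product side less reactant side; everything here is at B3LYP-D3(BJ)/def2-SVP in the gas phase, the geometries and harmonic frequencies too; the class is one in which two molecules become one; each species counts as an ideal gas at 1 atm, 298.15 K. This step has an electronic reaction energy of -80.6 kcal/mol; in free energy it stands at -60.0 kcal/mol: a correction of +20.6 kcal/mol. +16.7 kcal/mol is the entropy term by itself: two freely moving molecules have become one, which trades translation and rotation for vibration; zero-point energy and thermal enthalpy make up the other +3.9 kcal/mol of the correction. Taking every class together, over 22,021 computed steps in which two molecules become one, none larger than 28 non-hydrogen atoms, the median of the corrections is +18.1 kcal/mol and four in five fall between +16.1 kcal/mol and +19.7 kcal/mol; so a step of no known class is estimated by its electronic reaction energy plus 18.1 kcal/mol, with 2.0 kcal/mol as the margin. The margin is too narrow for some kinds of joining, though, whose correction is only about 15 kcal/mol. Set apart as this class, 427 counted steps show a median correction of +18.3 kcal/mol, with +16.9 kcal/mol to +19.8 kcal/mol for four in five; this step's own correction lies over that range. For a further step of the class: add 18.3 kcal/mol to its electronic reaction energy to obtain the one in free energy; margin 1.5 kcal/mol, as far as that range reaches from the median; the margins told here describe the correction's spread, not the reaction energy's accuracy. Worked on this step, the rule by the count of molecules gives -62.5 kcal/mol; computed: -60.0 kcal/mol; 2.5 kcal/mol apart, outside the count's margin of 2.0 kcal/mol. The class's rule, worked likewise: -80.6 kcal/mol plus 18.3 kcal/mol gives -62.3 kcal/mol, 2.3 kcal/mol from the computed -60.0 kcal/mol, outside the class's margin of 1.5 kcal/mol; on this step the class's rule is the closer of the two.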